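In `COC(OC)c1ccc(-[c:2]2[n:6][n:7][n:4](C)[n:9]2)o1>>COC(OC)c1ccc([C:2]#[N+:9][N-:4]C)o1.[N:6]#[N:7]`, two bonds have to break, C2-N6 and N4-N7, and no bond is drawn as forming. As drawn, from left to right, this step is a loss of dinitrogen from a 2-substituted tetrazole to a nitrile imine. The reactant `COC(OC)c1ccc(-[c:2]2[n:6][n:7][n:4](C)[n:9]2)o1` is a furan with two substituents, one on each of the carbons next to the furan oxygen. One of these substituents is a dimethoxymethyl group, a carbon bearing one hydrogen and two methoxy groups. The other is the tetrazole, joined to the furan through C2. This five-membered ring holds one carbon and four nitrogens in the sequence C2, N6, N7, N4, N9, and N9 closes back onto C2. N4 bears a methyl group and stands between N7 and N9, while N6, N7 and N9 carry no substituent. The reactant has no formal charges. N6 and N7 leave as `N#N`, dinitrogen, the two atoms joined by a triple bond. The other product `C[N-:4][N+:9]#[C:2]c1ccc(C(OC)OC)o1` is an open chain of C2, N9 and N4. In this chain C2 bears the furan and is triply bonded to N9, N9 carries a formal positive charge, and N4 carries a formal negative charge along with its methyl group. One level serves throughout, B3LYP-D3(BJ)/def2-SVP, and the energies are electronic; every barrier is taken from the reactant at its lowest located minimum; nothing was optimised in a solvent model: the gas-phase geometries are kept, and the energy in such a model is computed on them as they are. This step's barrier stands at 47.1 kcal/mol in a conductor-like polarizable continuum model of acetonitrile and at 48.1 kcal/mol in the SMD (solvation model based on density) continuum model of acetonitrile, and the shift is +1.0 kcal/mol. Across the 274 steps counted in this class, the barrier shifts by a median of +1.1 kcal/mol, in eight of ten steps by +0.7 kcal/mol to +1.3 kcal/mol; this step belongs to those counted and lies within that span. If a further step of this class is in question, the barrier in the conductor-like model of acetonitrile plus 1.1 kcal/mol serves as the estimate of the one in the SMD model of acetonitrile; the margin on that is 0.4 kcal/mol, the farthest that the span runs from its median; no error of a continuum model is in that margin, only the spread of the shift. On the present step 47.1 kcal/mol plus 1.1 kcal/mol comes out at 48.2 kcal/mol; computed in the SMD model of acetonitrile, the barrier is 48.1 kcal/mol; the two lie 0.1 kcal/mol apart, inside the margin; without the 1.1 kcal/mol of the rule the gap is 1.0 kcal/mol.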